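`CN(C)C(=O)[CH:1]=[N+:6]=[N-:5].C[C:4]#[C:8]Br`

A dimethylamide group sits on C1 of the diazo compound `CN(C)C(=O)[CH:1]=[N+:6]=[N-:5]`, and a methyl group on C4 and a bromine on C8 of the alkyne `C[C:4]#[C:8]Br`; the reaction as drawn is `CN(C)C(=O)[CH:1]=[N+:6]=[N-:5].C[C:4]#[C:8]Br>>CN(C)C(=O)[C@H:1]1[N:6]=[N:5][C:8](Br)=[C:4]1C`. The step drawn here, read from left to right, is a 1,3-dipolar cycloaddition of a diazo compound to an alkyne. The diazo compound holds a chain of three atoms, C1, N6 and N5. C1 stands at the carbon end of that chain: it carries one hydrogen and the carbonyl carbon of the dimethylamide group, whose nitrogen bears two methyl groups, and a double bond joins it to N6. N6 is the central atom of the chain and carries the formal positive charge. N5 is the terminal nitrogen; it carries the formal negative charge and bears no substituent. In the alkyne a triple bond joins C4 and C8, and each of these two carbons bears one substituent and no hydrogen. Two bonds form, both between the two molecules: C1-C4 forms between the carbon end of the chain and the methyl-bearing alkyne carbon, and N5-C8 forms between the terminal nitrogen and the bromine-bearing alkyne carbon. C1-N6 drops to a single bond, and C4-C8 drops to a double bond. N6-N5 is drawn as a double bond on both sides of the arrow. New in the product is a ring of five atoms, C1, C4, C8, N5 and N6, drawn with no formal charge on any atom. C1 now carries four different substituents and is drawn as a stereocentre of one configuration. Geometries from B3LYP-D3(BJ)/def2-SVP; on them electronic energies in the gas phase, barriers from the separated molecules. Between M06-2X/def2-TZVP and ωB97M-V/def2-TZVP this step's barrier moves by -2.1 kcal/mol: from 24.9 kcal/mol to 22.8 kcal/mol. Among the 226 steps of its class computed alike the median move is -1.9 kcal/mol; between -2.4 kcal/mol and -1.4 kcal/mol lie eight of ten: this step lies inside that span. A next step of this class computed alike: its barrier at M06-2X/def2-TZVP plus the class's median, give or take 0.5 kcal/mol, is what to expect at ωB97M-V/def2-TZVP: it held in eight of ten or more of these steps. Tried on this step: 23.0 kcal/mol expected, 22.8 kcal/mol found at ωB97M-V/def2-TZVP: off by 0.2 kcal/mol, inside the allowance.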